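Start with what sits on the reacting atoms in the reaction as drawn: `[CH:3]#[N+:1][S-:9].C[C:8]1=[CH:5]CCCC1=O>>C[C@@:8]12C(=O)CCC[C@@H:5]1[CH:3]=[N:1][S:9]2`. The step drawn here, read from left to right, is a 1,3-dipolar cycloaddition of a nitrile sulfide to an alkene.

The nitrile sulfide `[CH:3]#[N+:1][S-:9]` is a chain of three heavy atoms. C3 stands at one end, carries one hydrogen and is triple-bonded to N1. N1, in the middle, carries the formal plus charge. S9 stands at the other end and carries the formal minus charge. The alkene `C[C:8]1=[CH:5]CCCC1=O` is a six-membered ring ketone with its carbon-carbon double bond, C5-C8, inside the ring. C8 carries a methyl group and is bonded directly to the ketone carbon, which puts the carbonyl group right next to the alkene. C5 carries one hydrogen and is bonded to a ring methylene.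

The two ends of the nitrile sulfide add across C5-C8. C3 joins C5, and the new C3-C5 bond forms. S9 joins C8, and the new S9-C8 bond forms. C3-N1, a triple bond as drawn in the reactant, is drawn as a double bond in the product, and C5-C8 drops to a single bond. The product `C[C@:8]12[S:9][N:1]=[CH:3][C@H:5]1CCCC2=O` has a new five-membered ring of C3, N1, S9, C8 and C5, fused to the six-membered ring along C5-C8, and the formal charges are gone. C8 now bears sulfur, the methyl group and the ketone carbon, and C5 bears C3 and its hydrogen. Both of these ring-fusion carbons are drawn with a defined configuration.

The geometries come from B3LYP-D3(BJ)/def2-SVP; the barriers, electronic energies in the gas phase, count from the separated molecules. Between B3LYP-D3(BJ)/def2-SVP and ωB97M-V/def2-TZVP this step's barrier moves by +5.8 kcal/mol: from 2.6 kcal/mol to 8.4 kcal/mol. In its class, 453 steps computed alike, the same change comes to +5.1 kcal/mol in the median and to between +4.1 kcal/mol and +6.2 kcal/mol in eight of ten: this step lies inside that span. Add the class's median to a barrier at B3LYP-D3(BJ)/def2-SVP: in eight of ten or more of these steps the sum lay within 1.1 kcal/mol of the barrier at ωB97M-V/def2-TZVP; on a next step of the class allow for as much. For this step too the sum came within the allowance: 7.7 kcal/mol, 0.7 kcal/mol from its barrier at ωB97M-V/def2-TZVP.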